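Question: for `[H]/N=[C:5]([O:9]O)/[C:4](C)=[CH:7]/C>>C[CH:7]([O:9]O)[C:4](C)=[C:5]=N`, how high is the barrier, how long are the two changing carbon-oxygen bonds at the saddle point, and where between the two sides does the transition state stand?

The forecaster pictured a shift of the hydroperoxy oxygen from one terminus of a three-carbon unit to the other, with the oxygen partly bonded to both termini at once. Read off the drawn structures, the bookkeeping is this. In the reactant `[H]/N=[C:5]([O:9]O)/[C:4](C)=[CH:7]/C` O9 is bonded to C5, the carbon that also carries the imine nitrogen. In the product `C[CH:7]([O:9]O)[C:4](C)=[C:5]=N` O9 is bonded to C7, the carbon that carries a methyl group and a hydrogen. So C5-O9 breaks and C7-O9 forms. C4-C7 drops to a single bond, and C5-C4 rises to a double bond. The reacting atoms C5, C4, C7 and O9 make up a ring of four atoms at the transition state.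

The forecaster reasoned that an oxygen bridging the two outer carbons of a bent chain would be a costly arrangement. It thought that the lone pairs on oxygen would compensate only in part by lending the transition state some polar character. The forecaster argued that the hydroperoxy group should leave reasonably well. It reasoned that the imine nitrogen could steady positive charge building on the carbon that gives up the oxygen, and that the methyl group should help the other carbon to take the oxygen on. The forecaster concluded that these features would bring the barrier down somewhat from that of a bare hydrocarbon shift, and that it would remain high. The forecaster judged the cumulated product to be the poorer of the two sides in energy, and it inferred that the transition state should be late. The breaking bond was expected to be well stretched, and the forming bond was expected to be somewhat the shorter of the two.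

The RGD1 data set gives the saddle point and the energies: electronic energies at B3LYP-D3/TZVP in the gas phase, each side as the set optimised it. Ours, on the set's geometries, are the bond orders (Wiberg, IAO basis) and the IAO charges, at B3LYP-D3(BJ)/def2-SVP. The set assigned the saddle point to this reaction with a trained classifier, and it reports no path followed from it at a DFT level.

At the four-membered ring the calculation gives 2.13 Å for C7-O9 and 2.12 Å for C5-O9 at the transition state. The bond orders that go with these lengths are a C7-O9 bond order of 0.37 and a C5-O9 bond order of 0.32. In the carbon chain the calculation gives a C4-C7 bond order of 1.37 and a C5-C4 bond order of 1.36. On the shares of change: C7-O9 has made 38% of its change in bond order, and C5-O9 has made 68% of its change in bond order. On the pair as a whole: the two forming and breaking bonds have made 53% of their change in bond order on average. The charges show a charge of 0.30 e on C5 and a charge of -0.37 e on O9.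

Now the energies. The calculation gives a barrier above the reactant that comes to 68.0 kcal/mol. For the step as a whole it gives a reaction energy of 19.0 kcal/mol. For the back reaction it gives a reverse barrier above the product that comes to 49.0 kcal/mol.

The verdicts, item by item. On the forming bond: the blind forecast of 2.00 Å for C7-O9 at the transition state came out 0.13 Å too short, which counts as a hit. On the breaking bond: the forecast of 2.20 Å for C5-O9 came out 0.08 Å too long, which counts as a hit. On the place of the transition state: the blind forecast that the transition state would be late does not hold: this is a central transition state. On the barrier: the blind forecast of 40.0 kcal/mol for the barrier came out 28.0 kcal/mol too low.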